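Three bonds have to be made or broken in `CC(C)(C)[CH2:5][CH2:1][O:3][CH:2]=[O:8]>>CC(C)(C)[CH:5]=[CH2:1].[O:3]=[CH:2][OH:8]`: H5-O8 forms, H5-C5 breaks and C1-O3 breaks. As drawn, from left to right, this step is an ester pyrolysis (syn elimination of an acid from a carboxylic or carbonic ester). The starting material, `CC(C)(C)[CH2:5][CH2:1][O:3][CH:2]=[O:8]`, is a formate ester, and it helps to walk along it from the alcohol end. A tert-butyl group hangs on C5, a methylene carbon whose two hydrogens are H5 and one other. C5 is bonded to C1, a second methylene carbon with two hydrogens of its own, and C1 carries the ester oxygen O3. O3 is bonded to C2, the formyl carbon, which bears one hydrogen and the carbonyl oxygen O8. That is the whole reacting stretch: C5, C1, O3, C2 and O8 in one chain, with H5 on C5 at one end and O8 at the other. The tert-butyl group and the hydrogen on C2 carry no changing bond. H5 has to cross from C5 to O8, and C1-O3 is the bond that splits the molecule in two. At the saddle point H5, C5, C1, O3, C2 and O8 form a ring of six atoms. One fragment is the alkene `[CH2:1]=[CH:5]C(C)(C)C`: C5-C1 rises to a double bond, C5 keeps the tert-butyl group and one hydrogen, and C1 ends as a terminal methylene. The other fragment is formic acid, `[O:3]=[CH:2][OH:8]`: O3-C2 rises to a double bond, C2-O8 drops to a single bond, and O8 now bears the former H5 as the hydroxyl oxygen. Counted from the reactant at its lowest located minimum: electronic energies, gas phase, geometries from B3LYP-D3(BJ)/def2-SVP throughout. This step's barrier is 47.9 kcal/mol at B3LYP-D3(BJ)/def2-SVP and 51.8 kcal/mol at ωB97M-V/def2-TZVP: it moves by +3.9 kcal/mol. In its class, 48 steps computed alike, the same change comes to +4.1 kcal/mol in the median and to between +3.5 kcal/mol and +5.9 kcal/mol in eight of ten: this step lies inside that span. In eight of ten or more of these steps the class's median, added to the barrier at B3LYP-D3(BJ)/def2-SVP, gave the barrier at ωB97M-V/def2-TZVP to within 1.8 kcal/mol: on a next step of the class computed alike allow for that much. For this step too the sum came within the allowance: 52.0 kcal/mol, 0.2 kcal/mol from its barrier at ωB97M-V/def2-TZVP.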